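The step `O=C(C(F)(F)F)[C:8](/[CH:3]=[CH:4]/COC[CH:7]=[CH2:6])=[CH2:5]>>O=C(C(F)(F)F)[C:8]1=[CH:3][C@H:4]2COC[C@H:7]2[CH2:6][CH2:5]1` has to make two bonds, C4-C7 and C5-C6, and it breaks none outright.

The step drawn here, read from left to right, is an intramolecular Diels-Alder reaction.

What is the molecule on the left? It is an open chain that carries a ketone and three carbon-carbon double bonds. Two of these, C8-C5 and C4-C3, are joined through C3-C8 and make up the diene. The third, C7-C6, is a vinyl group at the far end of the chain, and it is the partner of the diene. An ether link of a methylene, an oxygen and a second methylene runs from C4 to C7.

What is the molecule on the right? It is a bicyclic ketone. A six-membered ring of carbon atoms is fused to a five-membered ring that contains the ether oxygen. The two rings share the new bond C4-C7.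

What becomes of the drawn double bonds? C8-C5 drops to a single bond, C4-C3 drops to a single bond, and C7-C6 drops to a single bond. C3-C8 rises to a double bond, the one carbon-carbon double bond of the product.

What sits at the reacting atoms? The trifluoroacetyl group stands on C8, an inner carbon of the diene. C5 and C6 are methylene ends on the left and ring methylene groups on the right. C4 and C7 each bear a carbon of the ether link, and the product is drawn with a defined configuration at both.

A single level serves throughout, B3LYP-D3(BJ)/def2-SVP in the gas phase, for geometries and harmonic frequencies too; a reaction energy here is the product side's energy less the reactant side's, taken between the reactant and the product, each at its lowest located minimum; in this class one molecule becomes another; each species counts as an ideal gas at 1 atm, 298.15 K.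

This step's reaction energy is -43.2 kcal/mol in electronic energy and -35.5 kcal/mol in free energy: a correction of +7.7 kcal/mol.

The correction splits into +2.7 kcal/mol from zero-point energy and thermal enthalpy and +5.0 kcal/mol from the entropy term.

Class aside, over 14,077 computed steps in which one molecule becomes another, none larger than 26 non-hydrogen atoms, the corrections centre on a median of 0.0 kcal/mol, with four in five between -1.7 kcal/mol and +2.8 kcal/mol; a step of an unknown class can go by its electronic reaction energy alone, give or take 2.8 kcal/mol.

For the 360 steps counted in this class alone the correction has a median of +7.5 kcal/mol and spans +6.3 kcal/mol to +9.1 kcal/mol in four cases of five; this step lies inside that range.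

The class's rule gives a further step's reaction energy in free energy as its electronic reaction energy plus 7.5 kcal/mol, give or take 1.6 kcal/mol, that range's farthest reach from its median; both margins are on the correction between the two kinds of energy, neither on the level's own error.

Worked on this step, the rule by the count of molecules keeps -43.2 kcal/mol; computed: -35.5 kcal/mol; 7.7 kcal/mol apart, outside the count's margin of 2.8 kcal/mol.

The class's rule yields -43.2 kcal/mol plus 7.5 kcal/mol, that is -35.7 kcal/mol, and leaves 0.2 kcal/mol to the computed -35.5 kcal/mol: inside the class's margin of 1.6 kcal/mol; on this step the class's rule is the closer of the two.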